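Question: for the rearrangement `C=[C:1]1C[C:6](C)=[C:2](O)[NH:3]1>>[H]/[N:3]=[C:2](\O)[C@:6]1(C)C[C:1]1=C`, what did a forecast from the structures alone say about the barrier, the two changing distances and the position of the transition state, and what does the calculation give?

The forecaster reasoned that this step would be a shift of one carbon from nitrogen to carbon. It thought that such a shift should be orbitally disfavoured, so that the transition state would be stretched and radical-like. The forecaster argued that the product should lie above the reactant, since it pictured a small ring in the product and thought that conjugation would be given up. From that the forecaster inferred that the transition state should be late. It expected the new carbon-carbon contact to be already fairly short and the old carbon-nitrogen bond to be considerably stretched, with the breaking distance guessed as the longer of the two. The forecaster held that the methyl and hydroxyl groups would stabilise the radical-like centre, probably wrongly for the hydroxyl, which sits on the middle carbon of the aza-allyl unit, where there would be little radical character. It also thought, mistakenly, that the exocyclic methylene group would spread out allylic character at the migrating carbon, which is in fact vinylic, so a radical there would not be conjugated with the double bond. The forecaster concluded that the barrier should be high but should stay short of extreme.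

Now the structures themselves. The reactant `C=[C:1]1C[C:6](C)=[C:2](O)[NH:3]1` is a five-membered ring. In it C1 carries the exocyclic methylene group and is bonded to N3. C6 carries the methyl group, and C2 carries the hydroxyl group. In the product `[H]/[N:3]=[C:2](\O)[C@:6]1(C)C[C:1]1=C` a three-membered ring holds C1, C6 and the ring methylene carbon between them. Between the two pictures C1-C6 forms and N3-C1 breaks. N3-C2 rises to a double bond, and C2-C6 drops to a single bond. The reacting atoms C1, C6, C2 and N3 make a ring of four atoms at the transition state.

For the geometry, the calculation gives lengths of 2.04 Å for C1-C6 and 2.21 Å for N3-C1 at the transition state. A word on the electronic measures: charges are IAO charges and bond orders are Wiberg bond orders in the IAO basis, at B3LYP-D3(BJ)/def2-SVP on the data set's geometries. The two bonds of the migrating carbon show a C1-C6 bond order of 0.41 at the transition state and an N3-C1 bond order of 0.32. The two bonds of the framework show an N3-C2 bond order of 1.51 and a C2-C6 bond order of 1.27. On how far each has come: C1-C6 stands at 42% of its change in bond order, and N3-C1 stands at 72% of its change in bond order. In the calculation, on average the two forming and breaking bonds stand at 57% of their change in bond order.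

The energies come next, and their convention is this: unless something else is named, an energy here is an electronic energy at B3LYP-D3/TZVP in the gas phase, and a barrier is counted from the reactant as the data set optimised it on its own. The energies are the RGD1 data set's own, at B3LYP-D3/TZVP; the set assigned the saddle point to this reaction with a trained classifier and reports no path followed from it at a DFT level; bond orders and charges are ours, at B3LYP-D3(BJ)/def2-SVP on the data set's geometries. For the forward direction the calculation gives a barrier of 73.7 kcal/mol in electronic energy at B3LYP-D3/TZVP in the gas phase (above the reactant as the data set optimised it on its own). For the balance of the two sides it gives a reaction energy of 17.2 kcal/mol in electronic energy at B3LYP-D3/TZVP in the gas phase (between the molecules of the two sides, each as the data set optimised it on its own). For the way back it gives a reverse barrier of 56.5 kcal/mol in electronic energy at B3LYP-D3/TZVP in the gas phase (above the product as the data set optimised it on its own).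

The verdicts, item by item. On the forming bond: the blind forecast of 2.05 Å for C1-C6 at the transition state came out 0.01 Å too long, which counts as a hit. On the breaking bond: the forecast of 2.25 Å for N3-C1 came out 0.04 Å too long, which counts as a hit. On the position of the saddle point: the blind forecast that the transition state would be late does not hold: the transition state is central. On the height: the blind forecast of 44.0 kcal/mol for the barrier in electronic energy at B3LYP-D3/TZVP in the gas phase (above the reactant as the data set optimised it on its own) came out 29.7 kcal/mol too low.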